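`Clc1ccc([C@@:11]23[CH:10]=[CH:3][C@@H:9]([CH:5]=[CH:6]2)[CH2:8][CH2:4]3)cc1>>Clc1ccc(-[c:11]2[cH:10][cH:3][cH:9][cH:5][cH:6]2)cc1.[CH2:8]=[CH2:4]`

`c1coc([C@@:11]23[CH:10]=[CH:3][C@@H:9]([CH:5]=[CH:6]2)[CH2:8][CH2:4]3)c1>>c1coc(-[c:11]2[cH:10][cH:3][cH:9][cH:5][cH:6]2)c1.[CH2:8]=[CH2:4]`

Each of the two reactions drawn here, read from left to right, is a retro-Diels-Alder loss of an alkene from a bicyclooctadiene to an arene.

The 4-chlorophenyl member and the 2-furyl member share one core: a bicyclic carbon skeleton with two bridgehead carbons, C11 and C9, tied to each other by three two-carbon bridges. Two of those bridges are alkenes, with double bonds at C10-C3 and C5-C6. The third bridge is saturated and consists of the two methylene carbons C4 and C8. C9 carries a hydrogen, and C11 carries the ring substituent.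

The bond work is the same in both reactions. C11-C4 breaks and C9-C8 breaks, and no bond forms between atoms that start apart. C8-C4 rises to a double bond, and that bridge leaves whole as ethylene. The six atoms left behind, C11, C10, C3, C9, C5 and C6, make up a benzene ring.

The one group that changes stands directly on C11, an atom that loses a bond. In the 4-chlorophenyl member it is a benzene ring with a chlorine opposite the point of attachment. In the 2-furyl member it is a five-membered furan ring, attached through the carbon next to its oxygen. The bond from either group to C11 stays in place from start to finish. Beside the ethylene, the 4-chlorophenyl member gives a biphenyl with that chlorine on one ring, and the 2-furyl member gives a furan with a phenyl ring on that same carbon.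

At 1.0 kcal/mol or less a gap counts as too close to call; all barriers here come from one level, B3LYP-D3(BJ)/def2-SVP, in the gas phase; each structure is optimised at B3LYP-D3(BJ)/def2-SVP, and the harmonic frequencies are computed on it at the same level; a barrier means, for both members, the height above the reactant at its lowest located minimum; the free energies are for 298.15 K, each molecule taken as an ideal gas at 1 atm.

In electronic energy one finds a barrier of 26.4 kcal/mol for the 4-chlorophenyl member and of 24.7 kcal/mol for the 2-furyl member; the 2-furyl member's is the lower by 1.7 kcal/mol.

In free energy, the 4-chlorophenyl member has a barrier of 23.5 kcal/mol and the 2-furyl member one of 22.0 kcal/mol; between the two lies a gap of 1.5 kcal/mol, the 2-furyl member being the lower.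

From electronic energy to free energy the 4-chlorophenyl member's barrier moves by -2.9 kcal/mol and the 2-furyl member's by -2.7 kcal/mol; taken as the 2-furyl member's barrier less the 4-chlorophenyl member's, the gap is -1.7 kcal/mol in electronic energy and -1.5 kcal/mol in free energy, a move of 0.2 kcal/mol.

Across 130 counted pairs of 110 reactions in this class, the sizes of the moves have these medians: 2.9 kcal/mol for a barrier, 0.2 kcal/mol for a gap; for eight of ten gaps the move is 0.6 kcal/mol or less; taken over the 61 pairs whose gap is called in electronic energy: the same order in free energy in 60, the other order in none, too close to call in 1; the class's count takes in this pair too.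

Where a further pair of the class comes in, the gap in electronic energy carries over to free energy as it is, within 0.6 kcal/mol in eight cases of ten; against a gap's 0.2 kcal/mol, a barrier's own median move is 2.9 kcal/mol: twice as much or more; what is counted is what the change of the kind of energy does to a pair's gap, not the error of the harmonic treatment.

Here the gap moves by 0.2 kcal/mol, which is within the allowance of 0.6 kcal/mol; the 2-furyl member has the lower barrier in electronic energy and in free energy alike: the order holds.

How often such an estimate holds was counted on some computed cases of the class; for further cases it may hold less often.

Outside that comparison, on the same geometries, the more reliable ωB97M-V/def2-TZVP gives electronic barriers of 33.8 kcal/mol for the 4-chlorophenyl member and 32.6 kcal/mol for the 2-furyl member.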